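`CC(C)/[CH:8]=[S+:5]/[O-:3].CNC(=O)[CH:1]=[CH2:4]`

We put five atoms on the board to begin with, the ring in which the bonds change at the saddle point: C8, S5, O3, C4 and C1, taken from the reaction `CC(C)/[CH:8]=[S+:5]/[O-:3].CNC(=O)[CH:1]=[CH2:4]>>CNC(=O)[C@@H:1]1[C@H:8](C(C)C)[S:5][O:3][CH2:4]1`. On the left, one molecule has C8 carrying the isopropyl group and one hydrogen. C8 is doubly bonded to S5, and S5 carries O3; the drawing puts a formal plus on S5 and a formal minus on O3. The other molecule is an alkene: C1 carries the methylamide group, and C4 is the methylene end. On the right we read a five-membered ring, with S5 and O3 joined to each other. C8-C1 forms and O3-C4 forms. C8-S5 drops to a single bond, and C1-C4 drops to a single bond. The step drawn here, read from left to right, is a 1,3-dipolar cycloaddition of a sulfine (a thiocarbonyl oxide) to an alkene. The transition state is endo, with the amide carbonyl group s-trans to the reacting C1-C4 double bond.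

Our structures all have one origin: the saddle point and the minima on both sides are optimised at B3LYP-D3(BJ)/def2-SVP in gas phase, and every other level we write up is a single point on those geometries. How high is the barrier at each level? What reaction energy does each level give? And how far does each barrier stand from the one at the level of the optimisation?

For the energies, what follows is electronic energy at B3LYP-D3(BJ)/def2-SVP in the gas phase wherever nothing else is named, with each barrier counted from the separated molecules. The calculation starts us off with a 4.4 kcal/mol barrier in electronic energy above the separated molecules at B3LYP-D3(BJ)/def2-SVP in the gas phase. Single points on those geometries then bring a 16.8 kcal/mol barrier in electronic energy above the separated molecules at B3LYP/6-31G(d)//B3LYP-D3(BJ)/def2-SVP in the gas phase. Beside it on the board goes a 13.9 kcal/mol barrier in electronic energy above the separated molecules at B3LYP-D3(BJ)/def2-TZVP//B3LYP-D3(BJ)/def2-SVP in the gas phase. The last entry in this column is a 16.2 kcal/mol barrier in electronic energy above the separated molecules at ωB97M-V/def2-TZVP//B3LYP-D3(BJ)/def2-SVP in the gas phase.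

Now the reaction energies, with the levels in that same order. We begin with a reaction energy of -45.9 kcal/mol in electronic energy between the separate, relaxed molecules of the two sides at B3LYP-D3(BJ)/def2-SVP in the gas phase. Next on the board stands a reaction energy of -32.4 kcal/mol in electronic energy between the separate, relaxed molecules of the two sides at B3LYP/6-31G(d)//B3LYP-D3(BJ)/def2-SVP in the gas phase. Then comes a reaction energy of -25.1 kcal/mol in electronic energy between the separate, relaxed molecules of the two sides at B3LYP-D3(BJ)/def2-TZVP//B3LYP-D3(BJ)/def2-SVP in the gas phase. This column closes with a reaction energy of -34.4 kcal/mol in electronic energy between the separate, relaxed molecules of the two sides at ωB97M-V/def2-TZVP//B3LYP-D3(BJ)/def2-SVP in the gas phase.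

We return to the barrier column and write the shifts beside it, entry by entry. To begin, set against B3LYP-D3(BJ)/def2-SVP, B3LYP/6-31G(d)//B3LYP-D3(BJ)/def2-SVP raises the barrier, counted from the separated molecules, by 12.5 kcal/mol, both in electronic energy in the gas phase. On the next line, set against B3LYP-D3(BJ)/def2-SVP, B3LYP-D3(BJ)/def2-TZVP//B3LYP-D3(BJ)/def2-SVP raises the barrier, counted from the separated molecules, by 9.5 kcal/mol, both in electronic energy in the gas phase. On the last line of the board, set against B3LYP-D3(BJ)/def2-SVP, ωB97M-V/def2-TZVP//B3LYP-D3(BJ)/def2-SVP raises the barrier, counted from the separated molecules, by 11.8 kcal/mol, both in electronic energy in the gas phase.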